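`Clc1ccc([CH:8]=[N+:5]=[N-:3])cc1.C/[CH:9]=[CH:1]/C=O`

This case is best read from a ring of five atoms: C8, N5 and N3 come from the diazo compound, C9 and C1 from the unsaturated aldehyde, and the bonds that change lie in this ring. The reaction as drawn is `Clc1ccc([CH:8]=[N+:5]=[N-:3])cc1.C/[CH:9]=[CH:1]/C=O>>C[C@@H:9]1[C@H:8](c2ccc(Cl)cc2)[N:5]=[N:3][C@H:1]1C=O`. The step drawn here, read from left to right, is a 1,3-dipolar cycloaddition of a diazo compound to an alkene.

The diazo compound `[N-:3]=[N+:5]=[CH:8]c1ccc(Cl)cc1` carries its chlorophenyl ring on C8, which also bears one hydrogen; N5 is the middle nitrogen and N3 the terminal one. In the aldehyde `C/[CH:9]=[CH:1]/C=O`, C9 bears the methyl group and C1 the aldehyde group, and a trans double bond joins the two. Two new bonds must form, C8-C9 and N3-C1, and the ring closes through them. C8-N5 drops to a single bond, and C9-C1 drops to a single bond. N3 and N5 stay joined, and the product `C[C@H:9]1[C@H:1](C=O)[N:3]=[N:5][C@H:8]1c1ccc(Cl)cc1` is drawn with a double bond between them. In that product C9 stands between C8 and C1, and each of the three carbons keeps the group it brought.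

What the drawing leaves open is the energy of the path and the place of its summit. Two conventions come in here. Unless something else is named, an energy here is an electronic energy at B3LYP-D3(BJ)/def2-SVP in the gas phase and a barrier is counted from the complex of the two partners. By bond order is meant the Wiberg bond order in the IAO basis.

The atoms to look at along the path are C8 with C9 and N3 with C1. In the calculation, the point at 2% of the stretch of the path in which the bonds change has an electronic energy at B3LYP-D3(BJ)/def2-SVP in the gas phase of 6.9 kcal/mol above the complex of the two partners, with 2.61 Å for C8-C9 (bond order 0.07), 2.74 Å for N3-C1 (0.04).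

Where does the transition state lie? The transition state lies at 38% of the stretch of the path in which the bonds change. Is that place early or late? Early or late is judged here by the bond orders: on average the two forming bonds have come 35% of their way at the transition state (early under 40%, late over 60%), which makes it early; the place on the way, in per cent of the stretch, is a second measure. At this saddle point the carbonyl group on C1 takes no part in the bond changes and is s-cis, with its oxygen on the same side of its bond to C1 as the double bond C9-C1.

How high does the saddle point stand? The calculation gives a 15.7 kcal/mol barrier in electronic energy above the complex of the two partners at B3LYP-D3(BJ)/def2-SVP in the gas phase. Beside it stands a 17.6 kcal/mol barrier in electronic energy above the complex of the two partners at ωB97M-V/def2-TZVP//B3LYP-D3(BJ)/def2-SVP in the gas phase. Along the path the bonds change in one stage.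

Further on, the atoms to look at are again C8, C9, N3 and C1. In the same calculation, the point at 51% of the stretch of the path in which the bonds change has an electronic energy at B3LYP-D3(BJ)/def2-SVP in the gas phase of 12.8 kcal/mol above the complex of the two partners, with 1.92 Å for C8-C9 (bond order 0.65), 2.28 Å for N3-C1 (0.38). The path goes on beyond the point at 51% of that stretch: the energy there is still 27.9 kcal/mol above the minimum at the product end of the path. The step comes out with a reaction energy of -15.1 kcal/mol in electronic energy between the minima at the two ends of the path at B3LYP-D3(BJ)/def2-SVP in the gas phase. On the same geometries the more reliable ωB97M-V/def2-TZVP gives this step a reaction energy of -24.8 kcal/mol.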